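The question: for the step `C(/C[C@H]1C(=C)[C@@H](O)C[C@@H]2[C@]1(C)CC[C@@H](C2(C)C)O)=C1/[C@H]([OH:6])COC1.[n+:3]1(ccc(cc1)N1CCCC1)[C:8](C(C)C)=O.O=C([O-:1])C>>C1C[C@@]2([C@@H](C/C=C3/COC[C@H]3[O:6][C:8](=O)C(C)C)C(=C)[C@@H](O)C[C@H]2C(C)(C)[C@H]1O)C.[OH:1]C(C)=O.c1(N2CCCC2)cc[n:3]cc1`, which bonds change, what does the transition state look like, and how high is the barrier?

O6-C8 and H6-O1 have to form, and C8-N3 and O6-H6 have to break. In the reactants C8 is bonded to N3 and H6 to O6; in the products C8 is bonded to O6 and the former H6 to O1. The step is an acyl transfer from an acyl pyridinium ion to an alcohol, with a carboxylate taking the proton.

Next, the groups on these atoms. The substrate carries three hydroxyl groups, and one of them sits on a five-membered ring with an oxygen in it. That hydroxyl group holds O6 and H6, and the other two hydroxyl groups stand unchanged in the product. C8 is the carbonyl carbon of the isobutyryl group: it bears the carbonyl oxygen, an isopropyl group and N3. N3 is the ring nitrogen of the isobutyryl pyrrolidinopyridinium and carries the formal positive charge, and the pyrrolidine ring stands on the ring carbon opposite N3. O1 is the acetate oxygen with the formal negative charge.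

How long are the two bonds that have to break in the reactants? The computation finds a C8-N3 distance of 1.48 Å at the reactant end of the path and O6-H6 at 0.99 Å at the path's start.

At the transition state, how far from C8 are N3 and O6, and where between O6 and O1 does H6 stand? The saddle point shows O6-C8 measuring 1.85 Å and H6-O1 at 1.23 Å and C8-N3 at 1.55 Å and O6-H6 at 1.20 Å in the transition structure.

For the next question, Wiberg bond orders stem from GFN2-xTB. What are the bond orders of the four bonds at the saddle point? For the two bonds that form, the computed structure has an O6-C8 bond order of 0.40 in the transition state and an H6-O1 bond order of 0.41. For the two bonds that break, it has a C8-N3 bond order of 0.79 and an O6-H6 bond order of 0.41.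

What is the barrier, and where does the step come out? A neural network potential named OrbMol v2 supplied energies and coordinates. The potential approximates ωB97M-V/def2-TZVPD. A small network taught on like steps at the potential's target DFT level adjusted the electronic energies and left the geometries unchanged. As to energy, gas-phase electronic energy is meant, counted from the starting minimum; at the start of the path the molecules lie together as one complex. The computation finds a barrier that comes to 8.9 kcal/mol. The step as drawn has a reaction energy of -13.1 kcal/mol between the minima at either end, the products staying together as one complex. The start is one located arrangement of the partners, in one conformer, which need not be the lowest. The electronic energies contain no zero-point energy, while a hydrogen moves in this step. The drawing leaves out a hydrogen bond from a hydroxyl hydrogen that stays on its atom to O1, present at all three points. At the end of this path the pyridine has left the carbon; a shallow tetrahedral adduct on the way is not ruled out at the reference level.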